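In `[CH2:9]=[S+:6][O-:5]`, the methylene end C9 stands on the positively charged sulfur S6, and S6 carries the negatively charged oxygen O5. In `C[C:1]#[CH:8]`, the triple bond runs between C1, which bears the methyl group, and C8, which bears a hydrogen. The product `C[C:1]1=[CH:8][O:5][S:6][CH2:9]1` is a five-membered ring as drawn, running C1, C8, O5, S6, C9, with the methyl group on C1. Two bonds form in this step, C9-C1 and O5-C8. C9-S6 drops to a single bond, and C1-C8, a triple bond as drawn in the reactant, is a double bond as drawn in the product. At the saddle point, the reacting atoms form a ring of five atoms.

The saddle point and the minima on both sides were optimised at B3LYP-D3(BJ)/def2-SVP, and every other level is a single point on those geometries. How high is this barrier, and how far does the number differ from level to level? What does the dispersion term do to it? And what is the reaction energy at each level?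

For what follows, the level is B3LYP-D3(BJ)/def2-SVP in the gas phase and the energies are given in electronic energy, unless something else is named; a barrier is counted from the separated molecules. Start with the dispersion term: at B3LYP-D3(BJ)/def2-SVP, in electronic energy, the D3(BJ) dispersion term lowers the barrier, counted from the separated molecules, by 5.6 kcal/mol. A change of basis set comes next: going from B3LYP-D3(BJ)/def2-SVP to B3LYP-D3(BJ)/def2-TZVP//B3LYP-D3(BJ)/def2-SVP, in electronic energy in the gas phase, raises the barrier, counted from the separated molecules, by 6.9 kcal/mol. A level with a different functional and a different basis set is the following case: going from B3LYP-D3(BJ)/def2-SVP to M06-2X/6-31G(d)//B3LYP-D3(BJ)/def2-SVP, in electronic energy in the gas phase, raises the barrier, counted from the separated molecules, by 2.9 kcal/mol. That functional also appears with another basis set: going from B3LYP-D3(BJ)/def2-SVP to M06-2X/def2-TZVP//B3LYP-D3(BJ)/def2-SVP, in electronic energy in the gas phase, raises the barrier, counted from the separated molecules, by 10.0 kcal/mol. A third functional appears in the last of these levels: going from B3LYP-D3(BJ)/def2-SVP to PBE0-D3(BJ)/def2-TZVP//B3LYP-D3(BJ)/def2-SVP, in electronic energy in the gas phase, raises the barrier, counted from the separated molecules, by 5.8 kcal/mol.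

For this saddle point, the barrier in electronic energy above the separated molecules in the gas phase, always with the saddle point and the minima on both sides as optimised at B3LYP-D3(BJ)/def2-SVP, comes to 14.4 kcal/mol at B3LYP-D3(BJ)/def2-SVP, 20.0 kcal/mol at B3LYP/def2-SVP, 21.4 kcal/mol at B3LYP-D3(BJ)/def2-TZVP, 17.4 kcal/mol at M06-2X/6-31G(d), 24.4 kcal/mol at M06-2X/def2-TZVP and 20.2 kcal/mol at PBE0-D3(BJ)/def2-TZVP.

The two ends of the step also have an energy between them, and that too belongs to a level. The calculation starts from a reaction energy in electronic energy between the separate, relaxed molecules of the two sides at B3LYP-D3(BJ)/def2-SVP in the gas phase that comes to -63.5 kcal/mol. Beside it stands a reaction energy in electronic energy between the separate, relaxed molecules of the two sides at B3LYP/def2-SVP//B3LYP-D3(BJ)/def2-SVP in the gas phase that comes to -58.6 kcal/mol. With the basis set changed, the calculation has a reaction energy in electronic energy between the separate, relaxed molecules of the two sides at B3LYP-D3(BJ)/def2-TZVP//B3LYP-D3(BJ)/def2-SVP in the gas phase that comes to -45.2 kcal/mol. The two levels with the second functional give a reaction energy in electronic energy between the separate, relaxed molecules of the two sides at M06-2X/6-31G(d)//B3LYP-D3(BJ)/def2-SVP in the gas phase that comes to -67.9 kcal/mol and a reaction energy in electronic energy between the separate, relaxed molecules of the two sides at M06-2X/def2-TZVP//B3LYP-D3(BJ)/def2-SVP in the gas phase that comes to -50.7 kcal/mol. The series ends with a reaction energy in electronic energy between the separate, relaxed molecules of the two sides at PBE0-D3(BJ)/def2-TZVP//B3LYP-D3(BJ)/def2-SVP in the gas phase that comes to -54.0 kcal/mol.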